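`CCC[C:6]#[N+:9][S-:5].C[C:7]#[C:1]C(F)F`

Let us put both pairs on the board and read them as drawn. The alkyne is the same on both sides: `C[C:7]#[C:1]C(F)F`, with a difluoromethyl group on C1 and a methyl group on C7. Facing it stands a nitrile sulfide, with the array C6, N9, S5. In one member C6 bears a propyl chain, `CCC[C:6]#[N+:9][S-:5]`; in the other it bears a 4-chlorophenyl ring, `[S-:5][N+:9]#[C:6]c1ccc(Cl)cc1`. Two bonds form, C6-C1 and S5-C7, and the product `CCC[c:6]1[n:9][s:5][c:7](C)[c:1]1C(F)F` has a five-membered ring built from C6, N9, S5, C7 and C1. The group we vary sits directly on C6, an atom that gains a new bond.

What could the structures alone tell us about the barrier? The forecaster reasoned that the alkyne would be somewhat electron-poor at C1, but probably mistook the end, since a difluoromethyl group tends to make the far carbon, here C7, the electron-poor one. It reasoned that the dipole would act as the electron-rich partner. The forecaster thought that a propyl chain would be a simple donor and would tie up none of the electrons of the dipole in conjugation. The 4-chlorophenyl ring should be conjugated with the array and, the forecaster assumed, should lower its filled frontier orbital, though in fact aryl conjugation tends to raise that orbital, and any lowering would come instead from the ring's electron withdrawal. The chlorine should add a further mild withdrawal. The forecaster expected that bending the array would partly break this conjugation and would cost the aryl case extra distortion energy. The forecaster concluded that the propyl member would have the lower barrier, and it guessed a figure for the gap between the two.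

Unless something else is named, an energy here is an electronic energy at ωB97M-V/def2-TZVP on geometries from B3LYP-D3(BJ)/def2-SVP in the gas phase, and a barrier is counted from the complex of the two partners. Now the order of the two barriers. The blind forecast that the propyl member would have the lower barrier holds: the barrier in electronic energy above the complex of the two partners at ωB97M-V/def2-TZVP//B3LYP-D3(BJ)/def2-SVP in the gas phase for the propyl member, 16.0 kcal/mol, is lower than that for the 4-chlorophenyl member, 17.3 kcal/mol. The blind forecast of 2.0 kcal/mol for the gap by which the propyl member would lie below the other, both barriers taken in electronic energy above the complex of the two partners at ωB97M-V/def2-TZVP//B3LYP-D3(BJ)/def2-SVP in the gas phase, came out 0.7 kcal/mol too large, which counts as a hit. From one member to the other, then, the barrier in electronic energy above the complex of the two partners at ωB97M-V/def2-TZVP//B3LYP-D3(BJ)/def2-SVP in the gas phase of the propyl member lies 1.3 kcal/mol below that of the 4-chlorophenyl member.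

We turn to the saddle point of each member, with the two forming bonds in view. By bond order is meant the Wiberg bond order in the IAO basis, by charge the IAO charge, at B3LYP-D3(BJ)/def2-SVP. In the calculation, the transition state is early in both members. We take the bonds as a pair: S5-C7 and C6-C1 are about equally far along at the transition state of the propyl member, and S5-C7 and C6-C1 are about equally far along at the transition state of the 4-chlorophenyl member. The two members are about the same in the mean share of their change in bond order that the two forming bonds have made, the charge on C1, the charge on C7 and the synchronicity, all at the transition state.

The varied group stands on C6, so we look at that atom next. The charge on C6 at the transition state of the propyl member, 0.14 e, is more positive than that at the transition state of the 4-chlorophenyl member, 0.11 e. Before we walk to the other end of the array, let us see where the step ends. The reaction energy in electronic energy between the minima at the two ends of the path at ωB97M-V/def2-TZVP//B3LYP-D3(BJ)/def2-SVP in the gas phase for the propyl member, -78.1 kcal/mol, is higher than that for the 4-chlorophenyl member, -80.9 kcal/mol. Back at the saddle point, S5 is the atom at the far end of the array from the varied group, and it is the one that meets C7. The charge on S5 at the transition state of the propyl member, 0.00 e, is more negative than that at the transition state of the 4-chlorophenyl member, 0.04 e. Does the charge on S5 go along with the barrier in this pair?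

In this pair the lower barrier in electronic energy above the complex of the two partners at ωB97M-V/def2-TZVP//B3LYP-D3(BJ)/def2-SVP in the gas phase goes with the more negative charge on S5 at the transition state.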